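`C[B:5](C)[CH2:2]/[CH:8]=[CH:7]\C(F)(F)F`

The bond B5-C7 that forms and the bond B5-C2 that breaks are the two to look for in the reaction as drawn: `C[B:5](C)[CH2:2]/[CH:8]=[CH:7]\C(F)(F)F>>C[B:5](C)[C@@H:7](C(F)(F)F)[CH:8]=[CH2:2]`. As drawn, from left to right, this step is a 1,3-borotropic shift of an allylboron compound.

Start with the reactant, `C[B:5](C)[CH2:2]/[CH:8]=[CH:7]\C(F)(F)F`. It is a single molecule, and the product, `[CH2:2]=[CH:8][C@@H:7]([B:5](C)C)C(F)(F)F`, is made of the same atoms, with one molecule going to one molecule. Boron B5 carries three carbon substituents: two methyl groups, which take part in none of the bond changes, and the methylene carbon C2. C2 bears two hydrogens and is attached to C8. C8 bears one hydrogen and is joined by a double bond to C7. C7 bears one hydrogen and the trifluoromethyl group. That double bond is drawn cis: C2 on C8 and the trifluoromethyl group on C7 stand on the same side of it. The three carbons C2, C8 and C7 form an open chain, with boron on one end of it and the trifluoromethyl group on the other end.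

Boron has to change ends of that chain. B5-C2 breaks and B5-C7 forms, in the same step. C2-C8 rises to a double bond, and C8-C7 drops to a single bond.

What is new in the product is the boron on C7 and a terminal double bond between C8 and C2. C7 now bears boron, the trifluoromethyl group, one hydrogen and C8, four different groups, and it is drawn as a stereocentre of one handedness.

Gas phase, electronic energies, barriers from the reactant at its lowest located minimum; the geometries come from B3LYP-D3(BJ)/def2-SVP. The barrier of this step: 19.5 kcal/mol at B3LYP/def2-SVP; 18.2 kcal/mol at B3LYP-D3(BJ)/def2-SVP; the move, -1.3 kcal/mol. Its class, 49 steps computed alike, has a median of -2.5 kcal/mol for that change, with eight of ten from -3.0 kcal/mol to -1.6 kcal/mol: this step lies over the upper end of that span. Add the class's median to a barrier at B3LYP/def2-SVP: in eight of ten or more of these steps the sum lay within 0.9 kcal/mol of the barrier at B3LYP-D3(BJ)/def2-SVP; on a next step of the class allow for as much. On this step itself 19.5 kcal/mol with the median added gives 17.0 kcal/mol, 1.2 kcal/mol from the 18.2 kcal/mol at B3LYP-D3(BJ)/def2-SVP: outside that allowance; taken as it is, the barrier at B3LYP/def2-SVP misses that at B3LYP-D3(BJ)/def2-SVP by 1.3 kcal/mol; this step is one of the 49 steps counted.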